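The bonds to be made and broken carry their atom labels in the drawing: `CC[C@H]1C[CH2:2][CH2:8][O:6]1>>CCC(C[CH3:2])[O+:6]=[CH-:8]`. A class here gathers steps in which the same bonds change; in this step a carbon-hydrogen bond forms, a carbon-carbon bond breaks, a carbon-hydrogen bond breaks and a carbon-oxygen single bond becomes a double bond; its fellow members are steps that start from one molecule, from two public data sets, recomputed here. Membership goes by the changing bonds and by which of them share an atom, not by what else the molecule bears; the largest member has 10 non-hydrogen atoms.

The reactant, `CC[C@H]1C[CH2:2][CH2:8][O:6]1`, is a tetrahydrofuran: a saturated five-membered ring of four carbons and one oxygen, with an ethyl group on one of the two carbons bonded to O6. C8 is the other ring carbon on O6, a methylene carrying H8 and a second hydrogen. Its ring neighbour C2 is also a methylene. Beyond C2, an unlabelled methylene leads to the ring carbon with the ethyl group, a stereocentre that bears one hydrogen. O6 carries no formal charge and links C8 to that stereocentre.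

In the step, C2-H8 forms, C8-H8 breaks, C2-C8 breaks and C8-O6 rises to a double bond. C2-C8 is a ring bond, and its loss opens the ring. C2 is now the methyl end of a new ethyl group, and the carbon on O6 bears two ethyl groups and one hydrogen, with the stereocentre gone from the drawing. O6 is drawn with a formal plus charge and C8, now with one hydrogen, with a formal minus charge: `[CH-]=[O+]C(CC)CC`. At the saddle point, three of the four named atoms form a ring and the other labelled atom lies outside it.

Measured from the minimum at the reactant end of the path, the two barriers share one level, B3LYP-D3(BJ)/def2-SVP, which also gave geometries and harmonic frequencies; the gas counts as ideal, 1 atm, 298.15 K; in this class one molecule passes through the saddle point. Zero-point energy, thermal enthalpy and entropy all change on the way up; the first two changes, and minus the temperature times the third, make the electronic barrier a free energy of activation. The electronic barrier of this step, 80.9 kcal/mol, becomes 76.9 kcal/mol in free energy: the correction amounts to -4.0 kcal/mol. Four in five of 199 counted steps of the class show a correction from -6.1 kcal/mol to -3.2 kcal/mol, median -4.2 kcal/mol; this step's correction lies inside that range. On a further step of the class take 4.2 kcal/mol off the electronic barrier and keep a margin of 1.9 kcal/mol: that held in at least four of five counted steps. Checked on this step itself: 76.7 kcal/mol from the rule, 76.9 kcal/mol from the calculation, a distance of 0.2 kcal/mol, inside the margin.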